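The methyl member is drawn as `CC[C:8](C)=[N+:7]=[N-:1].C[C:2]#[CH:5]>>CC[C@@:8]1(C)[N:7]=[N:1][CH:5]=[C:2]1C`, and the hydroxymethyl member as `CC[C:8](C)=[N+:7]=[N-:1].OC[C:2]#[CH:5]>>CC[C@@:8]1(C)[N:7]=[N:1][CH:5]=[C:2]1CO`. Taken from left to right as drawn, the one reaction is a 1,3-dipolar cycloaddition of a diazo compound to an alkyne and so is the other.

Both reactions start from one diazo compound, in which C8 carries an ethyl and a methyl group and is doubly bonded to N7, and N7 is doubly bonded to the terminal N1; N7 bears the formal positive charge and N1 the formal negative one. On each left-hand side this molecule stands beside a terminal alkyne, with C5 as the end bearing hydrogen and C2 as the substituted end of the C2-C5 triple bond. Each right-hand side is a single molecule with a five-membered ring of C8, N7, N1, C5 and C2. There, C8-C2 forms and N1-C5 forms. C8-N7 drops to a single bond, C2-C5 is drawn double, and the formal charges on N7 and N1 are gone. The one group that is changed stands on C2: a methyl group in the methyl member, a hydroxymethyl group in the hydroxymethyl member. On each side it sits on an atom whose bonds change: on the alkyne carbon C2 at the left, and on the ring carbon C2, the neighbour of C8 and C5, at the right.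

The structures of reactants and products were optimised once, in the gas phase, and both media use them; one definition serves both members: right-hand side less left-hand side, taken between the separate, relaxed molecules of the two sides; which member has the lower, that is the more negative, reaction energy is said only for differences above 1.0 kcal/mol; the level B3LYP-D3(BJ)/def2-SVP and electronic energy are common to the four reaction energies. Taken in the gas phase, the reaction energy is -56.5 kcal/mol in the methyl member's case and -59.4 kcal/mol in the hydroxymethyl member's, so that the hydroxymethyl member lies 2.9 kcal/mol lower. For the reaction energy in a conductor-like polarizable continuum model of toluene the calculation returns -57.0 kcal/mol for the methyl member and -59.8 kcal/mol for the hydroxymethyl member: the hydroxymethyl member is lower in reaction energy by 2.8 kcal/mol. The hydroxymethyl member's reaction energy less the methyl member's equals the energy of an exchange on paper, in which the hydroxymethyl member's reaction runs forwards and the methyl member's backwards. The shifts from the gas phase to the conductor-like model of toluene are -0.5 kcal/mol (the methyl member) and -0.4 kcal/mol (the hydroxymethyl member); the difference was -2.9 kcal/mol and becomes -2.8 kcal/mol: a change of 0.1 kcal/mol. For 329 pairs from 315 reactions of the class, this change of medium shifts a reaction energy by 0.5 kcal/mol and the difference within a pair by 0.3 kcal/mol, median sizes; in eight pairs out of ten the difference changes by at most 0.8 kcal/mol; for the 261 pairs that can be ranked in the gas phase, the ranking in the conductor-like model of toluene is the same in 241, reversed in none and too close to call in 20; that count includes this pair. For a pair of the class that was not counted, estimate the difference in the conductor-like model of toluene by the one in the gas phase; eight times out of ten the two lie within 0.8 kcal/mol; the ranking is kept in 241 of 261 ranked pairs; the 0.3 kcal/mol of a difference compares with 0.5 kcal/mol for a reaction energy on its own: larger, though not double; the 0.8 kcal/mol reflects how the differences scatter, not how accurate the continuum model is. Carried over unchanged, this pair's difference would be off by 0.1 kcal/mol, within the 0.8 kcal/mol allowed; and the hydroxymethyl member keeps the lower reaction energy from the gas phase to the conductor-like model of toluene.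

How often such an estimate holds was counted on some computed cases of the class; for further cases it may hold less often.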